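How close can someone get to the barrier and the transition state of this step from the structures alone?

Let us start with what the forecaster could see, and what it could not. It could see the structures and the bonds that change, and it could see no number of the calculation.

The step as drawn is `C/[N:5]=[N+:4](\C)[N-:1]C(=O)C(F)(F)F.N#C[C:6](C#N)=[CH2:9]>>C[N:5]1[N:4](C)[N:1](C(=O)C(F)(F)F)[CH2:9][C:6]1(C#N)C#N`. As drawn, from left to right, this step is a 1,3-dipolar cycloaddition of an azimine to an alkene. Partner A is `C/[N:5]=[N+:4](\C)[N-:1]C(=O)C(F)(F)F`, which bears N1, N4 and N5, and partner B is `[CH2:9]=[C:6](C#N)C#N`, which bears C6 and C9. N4 and N5 each carry a methyl group, N1 carries the trifluoroacetyl group, C6 carries two cyano groups and C9 is the methylene end of the alkene. Two bonds form, N5-C6 and N1-C9, and they close a five-membered ring.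

The forecaster reasoned that the negative, acyl-bearing N1 would be the nucleophilic end of the dipole. It argued that the two cyano groups on C6 would pull density away from C9, which should make C9 the point of attack. It thought that the trifluoroacetyl group would temper the donor strength of N1, but it judged that the strong acceptor should more than make up for this. The forecaster concluded that this match should keep the barrier down. The forecaster reasoned that N1-C9 should be considerably advanced at the transition state, with the methylene terminus and the charge polarization in its favour. The forecaster expected N5-C6 to lag markedly, since C6 would carry two cyano groups and a developing carbanionic character that should tend to delocalize. It concluded that the geometry would stand closer to the reactants than to the five-membered ring, which would make the transition state early.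

Now to the calculation. What does it say of the two partners before they meet? The gap from the HOMO of partner B to the LUMO of partner A at B3LYP-D3(BJ)/def2-SVP, 6.3 eV, is larger than the gap from the HOMO of partner A to the LUMO of partner B at B3LYP-D3(BJ)/def2-SVP, 4.0 eV.

For the energies, unless something else is named, an energy here is an electronic energy at ωB97M-V/def2-TZVP on geometries from B3LYP-D3(BJ)/def2-SVP in the gas phase, and a barrier is counted from the complex of the two partners. The climb comes out as a barrier of 10.7 kcal/mol in electronic energy above the complex of the two partners at ωB97M-V/def2-TZVP//B3LYP-D3(BJ)/def2-SVP in the gas phase. The blind forecast of 9.0 kcal/mol for the barrier in electronic energy above the complex of the two partners at ωB97M-V/def2-TZVP//B3LYP-D3(BJ)/def2-SVP in the gas phase was 1.7 kcal/mol too low, which counts as a hit.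

Each partner pays for its new shape. The bill opens with 8.6 kcal/mol of electronic energy to distort partner A into its transition-state shape at B3LYP-D3(BJ)/def2-SVP in the gas phase. Next comes 7.5 kcal/mol of electronic energy to distort partner B into its transition-state shape at B3LYP-D3(BJ)/def2-SVP in the gas phase. On the other side of the ledger stands an electronic interaction energy of -23.2 kcal/mol between the two distorted partners at the transition state at B3LYP-D3(BJ)/def2-SVP in the gas phase. The whole step comes to a -26.5 kcal/mol reaction energy in electronic energy between the minima at the two ends of the path at ωB97M-V/def2-TZVP//B3LYP-D3(BJ)/def2-SVP in the gas phase.

Now let us look at the geometry of the saddle point, where the reacting atoms form a ring of five atoms. The optimised structure has an N5-C6 distance of 2.61 Å at the transition state. The forecast of 2.60 Å for N5-C6 was 0.01 Å too short, which counts as a hit. The bond at the methylene end shows an N1-C9 distance of 1.90 Å. The forecast of 2.05 Å for N1-C9 was 0.15 Å too long, which counts as a hit. For comparison, the two bonds end up with an N5-C6 distance of 1.48 Å at the product end of the path and an N1-C9 distance of 1.47 Å.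

A convention for what comes next: bond orders are Wiberg bond orders in the IAO basis and charges are IAO charges, at B3LYP-D3(BJ)/def2-SVP. Electrons have moved between the partners by this point: partner A has given up 0.21 e of charge at the transition state, and partner B has taken up 0.21 e of charge at the transition state. Among the bonds already present there are an N5-N4 bond order of 1.50 at the transition state, a C6-C9 bond order of 1.35 and an N4-N1 bond order of 1.14. The path runs in two stages through a single transition state, with no minimum between them. As for the sequence, along the path N5-C6 lags behind N1-C9. Turn then to the new bonds themselves: the bond order of N5-C6 at the transition state, 0.16, is smaller than that of N1-C9, 0.49. In terms of progress, N5-C6 has covered 15% of the way to its product bond order at the transition state, and N1-C9 has covered 48% of the way to its product bond order. On average the two forming bonds stand at 32% of their change in bond order. On the look of the transition state as a whole, the blind forecast that the transition state would be early holds: the transition state is early.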